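Question: for the fragmentation `CC(C)[C:8](=[O:5])[CH2:3][CH:9](O)[CH3:4]>>O[CH:9]=[CH2:4].CC(C)[C:8]([OH:5])=[CH2:3]`, say which bonds change, where the transition state lies on the path, and how high the barrier is.

The answer starts from the structures as drawn. In the reactant `CC(C)[C:8](=[O:5])[CH2:3][CH:9](O)[CH3:4]` the carbonyl carbon C8 carries an isopropyl group, the oxygen O5 and the methylene carbon C3. C3 is joined to C9, which bears a hydroxyl group and the methyl carbon C4. H4 is one of the hydrogens on C4. The products are `O[CH:9]=[CH2:4]` and `CC(C)[C:8]([OH:5])=[CH2:3]`. To get there, O5-H4 forms, C4-H4 breaks and C9-C3 breaks. C9-C4 rises to a double bond, C3-C8 rises to a double bond, and C8-O5 drops to a single bond. The reacting atoms O5, C8, C3, C9, C4 and H4 form a ring of six atoms at the transition state.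

From the structures alone, the forecaster reasoned that the hydrogen has to leave a strong methyl carbon-hydrogen bond for a carbonyl oxygen of weak basicity. It thought that the hydroxyl group on C9 and the isopropyl group on C8 would give no real help to the hydrogen shift. Both products are enols, so the forecaster expected the step to return only a small part of the energy spent, and it expected the barrier to be as large as in comparable fragmentations that lack any helping group. The forecaster inferred that a step so costly should have a late transition state. Within the motion it expected C4-H4 to begin changing before O5-H4. It pictured one passage over one transition state, and it expected no intermediate.

Now the path itself, from the reactant end. Two conventions come before any number: energies are given in electronic energy at B3LYP-D3(BJ)/def2-SVP in the gas phase, unless something else is named, and a barrier is counted from the minimum at the reactant end of the path; and by bond order is meant the Wiberg bond order in the IAO basis, by charge the IAO charge.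

The place to look on the way up is the six-atom ring, at the carbon-carbon bond and at the position of H4 between its two partners: 49% into the stretch of the path in which the bonds change, the electronic energy at B3LYP-D3(BJ)/def2-SVP in the gas phase stands at 46.2 kcal/mol above the minimum at the reactant end of the path; O5-H4 is 1.55 Å long (bond order 0.15), C4-H4 is 1.14 Å long (0.76), C9-C3 is 2.30 Å long (0.52).

Where is the top? The transition state comes at 64% of the stretch of the path in which the bonds change. On its character, the blind forecast that the transition state would be late does not hold: judged by how far the bond changes have come, the transition state is central.

What to look at next is H4 again, this time beyond the top, and the gap between the two fragments: 76% into the stretch of the path in which the bonds change, the electronic energy at B3LYP-D3(BJ)/def2-SVP in the gas phase stands at 46.0 kcal/mol above the minimum at the reactant end of the path; O5-H4 is 1.02 Å long (bond order 0.69), C4-H4 is 1.64 Å long (0.17), C9-C3 is 2.48 Å long (0.11).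

Regarding the sequence of the two bonds to H4, the blind forecast that C4-H4 would change before O5-H4 along the path stays open: the calculation does not settle it. The calculation adds that at the transition state, C4-H4 and O5-H4 are about equally far along.

The blind forecast that the path would run in one stage holds: the path runs in one stage.

The last part of the question is the height. For the path itself the calculation finds a barrier of 52.4 kcal/mol in electronic energy above the minimum at the reactant end of the path at B3LYP-D3(BJ)/def2-SVP in the gas phase. A second energy evaluation on the same geometries yields a barrier of 58.3 kcal/mol in electronic energy above the minimum at the reactant end of the path at ωB97M-V/def2-TZVP//B3LYP-D3(BJ)/def2-SVP in the gas phase. As to the height foreseen from the structures, the blind forecast of 60.0 kcal/mol for the barrier in electronic energy above the minimum at the reactant end of the path at B3LYP-D3(BJ)/def2-SVP in the gas phase lies 7.6 kcal/mol over the calculated value.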